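`[H]/N=[CH:3]\[CH2:4][CH:8](N)[CH2:6]O`

Four carbon atoms, C3, C4, C8 and C6, make up the ring of reacting atoms at the saddle point, and every bond that changes in this step lies on it. The starting molecule is `[H]/N=[CH:3]\[CH2:4][CH:8](N)[CH2:6]O`. Reading along its chain, the imine carbon C3 is bonded to the methylene carbon C4, C4 to the amine-bearing carbon C8, and C8 to the hydroxymethyl carbon C6. The products are `N[CH:8]=[CH2:4]` and `[H]/N=[CH:3]/[CH2:6]O`. What has to happen to get from one drawing to the other? C4-C3 breaks. C8-C6 breaks. C6-C3 forms, so the hydroxymethyl group ends up on the imine carbon. C8-C4 rises to a double bond in the fragment that keeps the amino group. The whole change is written `[H]/N=[CH:3]\[CH2:4][CH:8](N)[CH2:6]O>>N[CH:8]=[CH2:4].[H]/N=[CH:3]/[CH2:6]O`.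

Before any height of this saddle point is quoted, a sceptic asks what the number refers to: which method, which medium, which kind of energy, which zero. Here the level is B3LYP-D3(BJ)/def2-SVP in the gas phase and the energies are given in electronic energy, unless something else is named; a barrier is counted from the minimum at the reactant end of the path. The saddle point and the minima on both sides of it were optimised there, and each further level is a single point on those structures.

How high is the barrier, then, and how does the number read at each of the other levels? Across the four levels, the barrier in electronic energy above the minimum at the reactant end of the path in the gas phase, always with the saddle point and the minima on both sides as optimised at B3LYP-D3(BJ)/def2-SVP, comes to 72.3 kcal/mol at B3LYP-D3(BJ)/def2-SVP, 72.7 kcal/mol at B3LYP/def2-SVP, 78.8 kcal/mol at M06-2X/def2-TZVP and 79.3 kcal/mol at ωB97M-V/def2-TZVP.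

Does the exchange of bonds cost or release energy between the two ends of the path? At the level of the geometries the calculation finds a reaction energy in electronic energy between the minima at the two ends of the path at B3LYP-D3(BJ)/def2-SVP in the gas phase that comes to 8.0 kcal/mol. With the dispersion term left out, the result is a reaction energy in electronic energy between the minima at the two ends of the path at B3LYP/def2-SVP//B3LYP-D3(BJ)/def2-SVP in the gas phase that comes to 5.9 kcal/mol. Next in line stands a reaction energy in electronic energy between the minima at the two ends of the path at M06-2X/def2-TZVP//B3LYP-D3(BJ)/def2-SVP in the gas phase that comes to 10.8 kcal/mol. The fourth entry is a reaction energy in electronic energy between the minima at the two ends of the path at ωB97M-V/def2-TZVP//B3LYP-D3(BJ)/def2-SVP in the gas phase that comes to 10.7 kcal/mol.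

What does the dispersion term by itself do to the barrier? On that point, at B3LYP-D3(BJ)/def2-SVP, in electronic energy, the D3(BJ) dispersion term moves the barrier, counted from the minimum at the reactant end of the path, by 0.4 kcal/mol, which counts as about the same. What remains to be known is the shift of each triple-zeta single point against the level of the geometries. For one of them, set against B3LYP-D3(BJ)/def2-SVP, M06-2X/def2-TZVP//B3LYP-D3(BJ)/def2-SVP raises the barrier, counted from the minimum at the reactant end of the path, by 6.5 kcal/mol, both in electronic energy in the gas phase. For the other, set against B3LYP-D3(BJ)/def2-SVP, ωB97M-V/def2-TZVP//B3LYP-D3(BJ)/def2-SVP raises the barrier, counted from the minimum at the reactant end of the path, by 6.9 kcal/mol, both in electronic energy in the gas phase.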